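We begin with what the forecaster could see, and that is what stands on our board: the structures, the bonds that change, the level and the medium. It saw no number of the calculation, neither an energy nor a distance. The step as drawn is `[H]/[O+:7]=[C-:2]\[CH:5](C)[C:3](=O)C(C)C>>CC(C)[C:3](=O)/[C:2]([OH:7])=[CH:5]\C`. Let us read the left side. C2 is bonded to O7 and to C5, with a formal negative charge on C2 and a formal positive charge on O7, which carries the hydrogen. C5 holds a methyl group, a hydrogen and the acyl carbon C3, and C3 holds its carbonyl oxygen and an isopropyl group. On the right side C3 sits on C2, and O7 is a hydroxyl group. So C3-C2 forms and C3-C5 breaks, while C2-O7 drops to a single bond and C2-C5 rises to a double bond.

What can we say from the board alone? The forecaster reasoned that the acyl group should migrate readily. It expected the carbonyl pi system to help at the bridging position. It reasoned that C3-C5 should be a somewhat weak bond from the outset. Against this, the forecaster argued that the lone pair on O7 would stabilise C2 and would raise the barrier. The forecaster reasoned that a balance of these effects would set the height of the climb.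

For the geometry, the forecaster pictured C3 bridging C2 and C5 with both partial bonds stretched beyond normal single bonds. It reasoned that the bond to C5 should be less stretched than the bond to C2. It thought that the stabilised C2 would need to reach further toward C3. The forecaster judged that the bridged arrangement should pull the transition state toward the middle of the path. It concluded that the transition state would be central.

Now we turn to the calculation. What follows is electronic energy at ωB97M-V/def2-TZVP on geometries from B3LYP-D3(BJ)/def2-SVP in the gas phase wherever nothing else is named, with each barrier counted from the minimum at the reactant end of the path. We start with the energy change across the whole step, and here the calculation has a reaction energy of -45.0 kcal/mol in electronic energy between the minima at the two ends of the path at ωB97M-V/def2-TZVP//B3LYP-D3(BJ)/def2-SVP in the gas phase. For the climb itself we get a barrier of 19.1 kcal/mol in electronic energy above the minimum at the reactant end of the path at ωB97M-V/def2-TZVP//B3LYP-D3(BJ)/def2-SVP in the gas phase. The blind forecast of 15.0 kcal/mol for the barrier in electronic energy above the minimum at the reactant end of the path at ωB97M-V/def2-TZVP//B3LYP-D3(BJ)/def2-SVP in the gas phase lies 4.1 kcal/mol under the calculated value.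

Now the geometry. The structure at the top of that climb carries a single imaginary frequency of 507i cm-1. We look at the forming bond, and the optimised structure has a C3-C2 distance of 1.94 Å at the transition state. The forecast of 1.95 Å for C3-C2 is 0.01 Å longer than the calculated value and counts as a hit. The finished bond has a C3-C2 distance of 1.51 Å at the product end of the path. The breaking bond sets out from a C3-C5 distance of 1.55 Å at the reactant end of the path and arrives at a C3-C5 distance of 1.83 Å at the transition state. The forecast of 1.80 Å for C3-C5 is 0.03 Å shorter than the calculated value and counts as a hit. Side by side, C3-C5 at the transition state, 1.83 Å, is shorter than C3-C2, 1.94 Å.

Now two definitions. Bond orders are Wiberg bond orders in the IAO basis and charges are IAO charges, at B3LYP-D3(BJ)/def2-SVP. Among the charges we read C3 with a charge of 0.39 e at the reactant end of the path, then C3 with a charge of 0.37 e at the transition state. Beside them stand C5 with a charge of -0.18 e at the reactant end of the path, then C5 with a charge of -0.14 e at the transition state. In the calculation the two partial bonds carry a C3-C2 bond order of 0.42 and a C3-C5 bond order of 0.55. The other two bonds in play show a C2-O7 bond order of 1.28 and a C2-C5 bond order of 1.29. C3-C2 has made 42% of its change in bond order, and C3-C5 has made 42% of its change in bond order. At the transition state, C3-C5 and C3-C2 are about equally far along, with a synchronicity of 1.00 at the transition state. Along the path the bonds change in one stage. That leaves the position on the path: the blind forecast that the transition state would be central holds: this is a central transition state.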